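`CCC[C:7]1=[C:10](C#N)[C:5](=[O:8])[C:2](=[O:4])[O:3]1>>CCC[C:7]([C:10](C#N)=[C:5]=[O:8])=[O:3].[C-:2]#[O+:4]`

`C[Si](C)(C)[C:7]1=[C:10](C#N)[C:5](=[O:8])[C:2](=[O:4])[O:3]1>>C[Si](C)(C)[C:7]([C:10](C#N)=[C:5]=[O:8])=[O:3].[C-:2]#[O+:4]`

Taken from left to right as drawn, each of the two reactions is a loss of carbon monoxide from a furan-2,3-dione to an alpha-oxoketene.

The propyl member and the trimethylsilyl member share one labelled core. On the left-hand side of each stands a single five-membered ring of O3, C2, C5, C10 and C7, with a double bond between C7 and C10, carbonyl oxygens O4 on C2 and O8 on C5, and a cyano group on C10. On the right-hand side of each stand two molecules: carbon monoxide, made up of C2 and O4, and an open-chain alpha-oxoketene, in which C7 is the ketone carbon bearing O3 and C5 is the ketene carbon bearing O8. Two bonds are gone: O3-C2 breaks and C2-C5 breaks, which opens the ring. No bond joins two atoms that are unbonded on the left-hand side. Instead, O3-C7 rises to a double bond, C5-C10 rises to a double bond, and C2-O4 becomes the triple bond of carbon monoxide, while C10-C7 drops to a single bond. The one changed group is the substituent on C7: propyl, attached through carbon, in the propyl member, and trimethylsilyl, attached through silicon, in the trimethylsilyl member. On both sides it sits directly on C7, an atom whose bonds to O3 and C10 both change.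

The structures of reactants and products were optimised once, in the gas phase, and both media use them; the level B3LYP-D3(BJ)/def2-SVP and electronic energy are common to the four reaction energies; two reaction energies within 1.0 kcal/mol of each other are too close to call; otherwise the more negative one is named as the lower; a reaction energy is, for both members, the difference between the separate, relaxed molecules of the two sides, left-hand side subtracted from right-hand side.

The propyl member has a reaction energy of 23.2 kcal/mol in the gas phase, the trimethylsilyl member one of 25.4 kcal/mol; the propyl member's reaction energy is the lower of the two, by 2.2 kcal/mol.

In a conductor-like polarizable continuum model of acetonitrile the reaction energy of the propyl member is 25.8 kcal/mol and that of the trimethylsilyl member 27.7 kcal/mol, so that the propyl member lies 1.9 kcal/mol lower.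

Run the trimethylsilyl member's reaction forwards and the propyl member's backwards, on paper: the energy of that exchange is the trimethylsilyl member's reaction energy less the propyl member's.

The propyl member's reaction energy shifts by +2.6 kcal/mol between the gas phase and the conductor-like model of acetonitrile; the trimethylsilyl member's shifts by +2.3 kcal/mol; with its sign, the difference is +2.2 kcal/mol before and +1.9 kcal/mol after the change, 0.3 kcal/mol apart.

For 387 counted pairs from 281 reactions of the class, this change of medium shifts a reaction energy by 1.8 kcal/mol and the difference within a pair by 0.4 kcal/mol, median sizes; in eight pairs out of ten the difference changes by at most 1.0 kcal/mol; for the 227 pairs that can be ranked in the gas phase, the ranking in the conductor-like model of acetonitrile is the same in 215, reversed in 1 and too close to call in 11; the pairs counted for the class include this pair.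

Given a further pair from this class, the difference in the conductor-like model of acetonitrile can be put equal to the one in the gas phase, a rule that is off by 1.0 kcal/mol or less eight times out of ten; the ranking is kept in 215 of 227 ranked pairs; one reaction energy alone shifts by 1.8 kcal/mol in the median, at least double the 0.4 kcal/mol of a difference; whether the continuum model is right in itself, these counts do not say.

In this pair the difference changes by 0.3 kcal/mol, within the rule's 1.0 kcal/mol; the propyl member stays the lower member, in the gas phase and in the conductor-like model of acetonitrile.

How often such an estimate holds was counted on some computed cases of the class; for further cases it may hold less often.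

With the geometries unchanged, a better level, ωB97M-V/def2-TZVP, gives gas-phase reaction energies of +15.4 kcal/mol for the propyl member and +18.2 kcal/mol for the trimethylsilyl member.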